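Let us start with what stands on the board. The reactant is `[H]/[O+:5]=[C-:7]/[CH2:9][CH:1]1CC2(C)CC2N1`. C1 is a ring carbon of a five-membered ring that holds a nitrogen, and that nitrogen is its direct neighbour. The same ring shares an edge with a cyclopropane that bears a methyl group. Outside the ring, C1 carries the methylene C9, and C9 leads on to C7, drawn with a negative formal charge and a double bond to O5, which bears a hydrogen and the positive formal charge.

The product is `CC12CC1N[CH:1]([C:7]([OH:5])=[CH2:9])C2`. Now C1 is bonded to C7, and C9 has become a terminal methylene. So the ring carbon moves from one carbon of the side chain to its neighbour. C1-C7 forms, C1-C9 breaks. Along with that, C7-O5 drops to a single bond, and C7-C9 rises to a double bond. The bicyclic skeleton is drawn the same on both sides.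

At the saddle point C1, C7 and C9 make up a three-membered ring of reacting atoms, and O5 stands outside it, attached through C7-O5.

What do we want to know? How high is the barrier of this shift, and how does the number differ among the levels we have at hand? For the bookkeeping: unless something else is named, an energy here is an electronic energy at B3LYP-D3(BJ)/def2-SVP in the gas phase, and a barrier is counted from the minimum at the reactant end of the path.

We take the geometry's own level, then the same functional name without its added term, then the third level, and on the geometries optimised at B3LYP-D3(BJ)/def2-SVP, the saddle point's and those of the minima on both sides, the barrier in electronic energy above the minimum at the reactant end of the path in the gas phase comes to 30.4 kcal/mol at B3LYP-D3(BJ)/def2-SVP, 32.1 kcal/mol at B3LYP/def2-SVP and 33.7 kcal/mol at M06-2X/def2-TZVP.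

Next, what lies at the product end of the path? At the geometry's own level we find a reaction energy in electronic energy between the minima at the two ends of the path at B3LYP-D3(BJ)/def2-SVP in the gas phase that comes to -44.6 kcal/mol. The second level yields a reaction energy in electronic energy between the minima at the two ends of the path at B3LYP/def2-SVP//B3LYP-D3(BJ)/def2-SVP in the gas phase that comes to -43.6 kcal/mol. From the third level comes a reaction energy in electronic energy between the minima at the two ends of the path at M06-2X/def2-TZVP//B3LYP-D3(BJ)/def2-SVP in the gas phase that comes to -42.6 kcal/mol.

Now the shifts of the barrier against the geometry's own level, in the same order. In electronic energy in the gas phase, the change from B3LYP-D3(BJ)/def2-SVP to B3LYP/def2-SVP//B3LYP-D3(BJ)/def2-SVP raises the barrier, counted from the minimum at the reactant end of the path, by 1.8 kcal/mol. In electronic energy in the gas phase, the change from B3LYP-D3(BJ)/def2-SVP to M06-2X/def2-TZVP//B3LYP-D3(BJ)/def2-SVP raises the barrier, counted from the minimum at the reactant end of the path, by 3.3 kcal/mol.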